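The forecaster pictured a reactive dipole meeting a plain internal triple bond on seeing `C/[N+:4]([CH2-:7])=[CH:5]/C.CC[C:6]#[C:2]C>>CC[C:6]1=[C:2](C)[CH2:7][N:4](C)[C@@H:5]1C`. As drawn, from left to right, this step is a 1,3-dipolar cycloaddition of an azomethine ylide to an alkyne. Partner A is `[CH2-:7]/[N+:4](C)=[CH:5]\C`, which bears N4, C5 and C7, and partner B is `C[C:2]#[C:6]CC`, which bears C2 and C6.

In partner A, N4 bears a methyl group and a formal positive charge, C7 is a methylene end with a formal negative charge, and C5 bears one hydrogen and a methyl group. In partner B, C6 bears an ethyl group and C2 a methyl group. Two bonds must form, C5-C6 and C7-C2, and these close a ring of five atoms: C5, C6, C2, C7 and N4. In the drawn product C6 and C2 are joined by the ring double bond, and C5-N4 drops to a single bond.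

The forecaster reasoned that such a dipole should lie high in energy and be rich in electrons. It reasoned that the electronic barrier should be small even with an alkyne bearing only alkyl groups. The forecaster argued that the free-energy barrier should carry a further cost from the lost motion of two molecules brought together. Its estimate of the barrier would combine these two terms. For the geometry, the forecaster reasoned that the two forming bonds should differ. It reasoned that C7, the unsubstituted end, should be the more nucleophilic and the more open carbon. The forecaster thought that the methyl group on C5 and the ethyl group on C6 should impede the other end. C7-C2 should be the shorter contact at the transition state, and C5-C6 should be the longer one. The forecaster argued that two new sigma bonds should make the reaction strongly exergonic. It concluded that the transition state should be early, with both forming bonds still long.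

The calculation locates a saddle point with a single imaginary frequency of 311i cm-1. Along the path the bonds change in one stage, and along the path C7-C2 and C5-C6 change together. Of the stretching of the two forming bonds in the imaginary mode, C5-C6 makes up 44%, and of the stretching of the two forming bonds in the imaginary mode, C7-C2 makes up 56%.

Now the contact at the C5 end. The optimised structure has C5-C6 measuring 2.45 Å at the transition state. The forecast of 2.35 Å for C5-C6 was 0.10 Å too short, which counts as a hit. The contact at the C7 end comes next. Here the calculation finds C7-C2 measuring 2.47 Å. The forecast of 2.20 Å for C7-C2 was 0.27 Å too short. For scale, the two new bonds appear as C5-C6 measuring 1.52 Å at the product end of the path and C7-C2 measuring 1.51 Å.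

Progress along the path needs a measure: by bond order is meant the Wiberg bond order in the IAO basis, by charge the IAO charge, at B3LYP-D3(BJ)/def2-SVP. The new bonds stand at a bond order of 0.22 for C5-C6 at the transition state and a bond order of 0.23 for C7-C2. Within partner A the saddle point shows a bond order of 1.32 for C5-N4 and a bond order of 1.32 for C7-N4, and partner B has a bond order of 2.54 for C6-C2. On average the two forming bonds stand at 22% of their change in bond order, and C7-C2 and C5-C6 are about equally far along at the transition state. The blind forecast that the transition state would be early holds: the saddle point is early.

Charge has also moved between the two molecules: partner A has given up 0.13 e of charge at the transition state, and partner B has taken up 0.13 e of charge at the transition state. Among the frontier orbitals, the gap from the HOMO of partner B to the LUMO of partner A at B3LYP-D3(BJ)/def2-SVP, 6.9 eV, is larger than the gap from the HOMO of partner A to the LUMO of partner B at B3LYP-D3(BJ)/def2-SVP, 5.3 eV.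

The energies remain. Unless something else is named, an energy here is a free energy (harmonic, 1 atm) at ωB97M-V/def2-TZVP on geometries from B3LYP-D3(BJ)/def2-SVP in the gas phase and a barrier is counted from the separated molecules. The electronic distortion energy of partner B at B3LYP-D3(BJ)/def2-SVP in the gas phase, 9.2 kcal/mol, is larger than that of partner A, 7.5 kcal/mol. Their contact brings an electronic interaction energy of -14.5 kcal/mol between the two distorted partners at the transition state at B3LYP-D3(BJ)/def2-SVP in the gas phase. Over the whole step the calculation gives a reaction energy of -62.4 kcal/mol at ωB97M-V/def2-TZVP//B3LYP-D3(BJ)/def2-SVP in the gas phase, in free energy (harmonic, 1 atm), between the separate, relaxed molecules of the two sides. The climb itself has two figures. The first is a 2.1 kcal/mol barrier at B3LYP-D3(BJ)/def2-SVP in the gas phase, in electronic energy, above the separated molecules. The second is a 21.0 kcal/mol barrier at ωB97M-V/def2-TZVP//B3LYP-D3(BJ)/def2-SVP in the gas phase, in free energy (harmonic, 1 atm), above the separated molecules. The blind forecast of 18.0 kcal/mol for the barrier in free energy (harmonic, 1 atm) above the separated molecules at ωB97M-V/def2-TZVP//B3LYP-D3(BJ)/def2-SVP in the gas phase was 3.0 kcal/mol too low.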